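Let us start with the bonds we have to account for, and put the whole drawing on the board: `CC[S:8]CC1OCCO1.C[C:6](=[O:1])[O:2][OH:9]>>CC[S@:8](CC1OCCO1)=[O:9].C[C:6]([OH:1])=[O:2]`. S8-O9 forms and H9-O1 forms. O9-H9 breaks and O9-O2 breaks. So O9 leaves O2 and ends up doubly bonded to S8, and H9 passes from O9 to O1, the oxygen drawn with the double bond to C6. On that carbon, O2-C6 rises to a double bond and C6-O1 drops to a single bond. The right-hand products are thus `CC[S@@:8](=[O:9])CC1OCCO1` and `CC(=O)O`. S8 keeps its ethyl group and its methylene group throughout. The five-membered ring with its two oxygens is drawn unchanged on both sides.

The step drawn here, read from left to right, is an oxidation of a sulfide or thiophene at sulfur by a peracid.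

The barrier is computed for the neutral sulfide and the neutral peracid in the gas phase, so it gives no rate, and this step alone does not show how a sulfide compares with its sulfoxide.

One saddle point links these two ends. How high does it stand, and which number do we mean when we call that height the barrier? Let us fix our convention: unless something else is named, barriers are counted from the separated molecules and given in electronic energy, in the gas phase, at ωB97M-V/def2-TZVP//B3LYP-D3(BJ)/def2-SVP. On this footing, the calculation gives a 15.3 kcal/mol barrier at ωB97M-V/def2-TZVP//B3LYP-D3(BJ)/def2-SVP in the gas phase, in electronic energy, above the separated molecules.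

Now we walk along the kinds of energy, one at a time, and keep the same saddle point in view. What do we write once zero-point energy joins the bare electronic energy? The board now carries a 15.1 kcal/mol barrier at ωB97M-V/def2-TZVP//B3LYP-D3(BJ)/def2-SVP in the gas phase, in electronic energy with zero-point energy, above the separated molecules. Enthalpy is the next kind, and beside it we write a 15.3 kcal/mol barrier at ωB97M-V/def2-TZVP//B3LYP-D3(BJ)/def2-SVP in the gas phase, in enthalpy, above the separated molecules. Then comes free energy, where the calculation has a 26.3 kcal/mol barrier at ωB97M-V/def2-TZVP//B3LYP-D3(BJ)/def2-SVP in the gas phase, in free energy (harmonic, 1 atm), above the separated molecules. We can also look at this term on the geometry level by itself: at B3LYP-D3(BJ)/def2-SVP in the gas phase, free energy (harmonic, 1 atm) in place of electronic energy raises the barrier, counted from the separated molecules, by 11.0 kcal/mol.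

How does the treatment of the low modes enter? Taken after Grimme, they give a 27.7 kcal/mol barrier at ωB97M-V/def2-TZVP//B3LYP-D3(BJ)/def2-SVP in the gas phase, in free energy (low modes after Grimme, 1 atm), above the separated molecules.

One choice remains on our board, and that is the standard state. The standard state of a free energy for dissolved species is the fixed reference concentration to which the free energy of each molecule is referred. With harmonic modes, that footing gives a 24.4 kcal/mol barrier at ωB97M-V/def2-TZVP//B3LYP-D3(BJ)/def2-SVP in the gas phase, in free energy (harmonic, 1 M), above the separated molecules. With low modes after Grimme, it gives a 25.8 kcal/mol barrier at ωB97M-V/def2-TZVP//B3LYP-D3(BJ)/def2-SVP in the gas phase, in free energy (low modes after Grimme, 1 M), above the separated molecules.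

Where does the step lead? The step has a reaction energy of -39.3 kcal/mol at B3LYP-D3(BJ)/def2-SVP in the gas phase, in electronic energy, between the minima at the two ends of the path. It also has a reaction energy of -51.0 kcal/mol at ωB97M-V/def2-TZVP//B3LYP-D3(BJ)/def2-SVP in the gas phase, in electronic energy, between the minima at the two ends of the path.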